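Which bonds change in the step `c1ccc(cc1)O[C@@:2]([O-:9])(OC(C)(C)C)[NH2+:1][C@]12C[C@@H]3C[C@](C[C@@H](c4ccccc43)C2)(CC)O1.[nH:10]1cccc[c:6]1=[O:3]>>c1ccc(cc1)O[C@@:2](OC(C)(C)C)([NH:1][C@]12C[C@@H]3C[C@@](C[C@@H](c4c3cccc4)C2)(O1)CC)[OH:9].[OH:3][c:6]1cccc[n:10]1`, what does its transition state look like, and how high is its barrier?

In the substrate, N1 bears the positive charge and two hydrogens, one of them H1. N1 is bonded to C2 and to a ring carbon of the polycyclic frame, and that ring carbon also bears a ring oxygen. C2 is bonded to N1, to O9, which carries the negative charge, to a phenoxy group and to a tert-butoxy group. In the pyridone, N10 bears H10 and is bonded to C6, and C6 bears the carbonyl oxygen O3.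

In kind, the step is a proton relay via 2-pyridone which converts a zwitterionic tetrahedral adduct into the neutral form.

Comparing the two sides of the drawing, two bonds form, O9-H10 and H1-O3, and two break, N1-H1 and N10-H10. In the products, O9 bears the former H10, O3 bears the former H1, and N10 bears no hydrogen. The phenoxy and tert-butoxy groups remain on C2, and N1 remains bonded to C2.

The open questions concern the geometry of the saddle point. The breaking bonds appear in the optimised structures as N1-H1 at 1.05 Å at the reactant end of the path and N10-H10 at 1.04 Å at the path's start. Which of them is longer at the saddle point? N1-H1 at the transition state, 1.22 Å, is shorter than N10-H10, 1.29 Å. And which of the two forming bonds is longer there? H1-O3 in the transition state, 1.29 Å, is longer than O9-H10, 1.19 Å. The forming bonds appear in the optimised structures as O9-H10 at 1.00 Å at the path's end and H1-O3 at 0.99 Å at the path's product end.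

What do the bond orders say about the same atoms? GFN2-xTB supplied the Wiberg bond orders. For the forming bonds, the computation shows O9-H10 with a bond order of 0.46 at the saddle and H1-O3 with a bond order of 0.36. For the breaking bonds, it has N1-H1 with a bond order of 0.52 and N10-H10 with a bond order of 0.41. The two oxygens that receive a hydrogen are each bonded to a carbon, and for those bonds the computed values are C2-O9 with a bond order of 1.13 and O3-C6 with a bond order of 1.33.

How high is the step, and where does it finish?

The source of geometries and energies is the neural network potential OrbMol v2.

From here on, energies are gas-phase free energy (low modes after Grimme, 298 K, 1 atm), measured from the starting minimum, unless noted; at the start of the path the molecules lie together as one complex.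

The step has a barrier of 2.3 kcal/mol. The calculation closes it with a reaction energy that comes to -2.2 kcal/mol from one end of the path to the other, with the products together as one complex. The barrier rests on one starting conformer. The potential mimics ωB97M-V in def2-TZVPD. The energy of the saddle point was lowered by three tenths of a kcal/mol, a correction fitted to DFT on similar steps.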